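Three bonds have to change in `C[Se@:9](=[O:2])[C:4](C)(C)[CH2:5]c1c(F)c(F)c(F)c(F)c1F>>C[Se:9][OH:2].C[C:4](C)=[CH:5]c1c(F)c(F)c(F)c(F)c1F`: H5-O2 forms, while H5-C5 and C4-Se9 break. As drawn, from left to right, this step is a selenoxide syn elimination.

The reactant is a selenoxide in which Se9 carries a methyl group, a double bond to O2 and a single bond to C4, and the selenium centre is drawn with a defined stereochemistry. C4 is bonded to Se9, to C5 and to two methyl groups, and it carries no hydrogen. C5 is a methylene carbon: it bears H5, a second hydrogen and a benzene ring. That ring has five fluorine atoms, one on every ring carbon apart from the carbon joined to C5. Counted through the bonds, the way from O2 to H5 runs by Se9, C4 and C5.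

Two molecules come out of the step. In the selenium product, a selenenic acid, Se9 now bears the methyl group and a single bond to O2, and O2 bears the former H5. The other product is an alkene: C5-C4 rises to a double bond, C4 now bears two methyl groups, and C5 bears the fluorinated ring and one hydrogen.

Electronic energies in the gas phase, barriers from the reactant at its lowest located minimum; both levels on geometries from B3LYP-D3(BJ)/def2-SVP. 16.4 kcal/mol at B3LYP-D3(BJ)/def2-SVP, 24.1 kcal/mol at ωB97M-V/def2-TZVP: this step's barrier moves by +7.7 kcal/mol between the two. Over 151 steps of the class, computed alike, that change has a median of +7.8 kcal/mol; its middle eight tenths run from +6.2 kcal/mol to +9.4 kcal/mol: this step lies inside that span. For a next step computed alike, put the ωB97M-V/def2-TZVP barrier at the B3LYP-D3(BJ)/def2-SVP barrier plus the class's median, allowance 1.6 kcal/mol: in the class itself that held for eight of ten or more of the steps. This step's own barriers, 16.4 kcal/mol at B3LYP-D3(BJ)/def2-SVP and 24.1 kcal/mol at ωB97M-V/def2-TZVP, differ by 7.7 kcal/mol; after the median is added the sum, 24.2 kcal/mol, stands 0.1 kcal/mol away, within the allowance. This step is one of the 151 steps counted.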